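`O=[c:9]1[o:3][n:2][c:7](-[c:4]2ccc(Br)nc2)[o:8]1`

What sits on the atoms that react? C7 carries a pyridine ring through C4, a ring carbon of that pyridine one carbon away from its nitrogen. Bromine stands on the pyridine carbon on the other side of that nitrogen. C9 carries a carbonyl oxygen outside its ring. The step as drawn is `O=[c:9]1[o:3][n:2][c:7](-[c:4]2ccc(Br)nc2)[o:8]1>>O=[C:9]=[O:3].Brc1cc[c:4]([N:2]=[C:7]=[O:8])cn1`.

As drawn, from left to right, this step is a loss of carbon dioxide from a dioxazolone to an isocyanate (the Lossen type).

What is the molecule on the left? It holds a ring of five atoms: C9, O3, N2, C7 and O8. C9 stands between the two ring oxygens, O3 and O8. N2 is bonded to O3, and C7 is bonded to O8.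

What stands on the right? There are two molecules. In carbon dioxide, C9 holds O3 and its carbonyl oxygen. In the isocyanate, N2 sits on C4 of the bromopyridine, and C7 ends in O8.

Which bonds are new, and which are gone? C4-N2 forms, the one new bond between atoms that were apart. C4-C7 breaks, N2-O3 breaks, and C9-O8 breaks. C4 passes from C7 to N2. C7-O8 rises to a double bond, and O3-C9 rises to a double bond.

One set of geometries, optimised at B3LYP-D3(BJ)/def2-SVP, serves both levels; all energies are electronic energies in the gas phase; by reaction energy is meant the difference between the separate, relaxed molecules of the two sides.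

This step's reaction energy reads -42.1 kcal/mol at B3LYP-D3(BJ)/def2-SVP and -45.8 kcal/mol at B3LYP-D3(BJ)/def2-TZVP; the shift is -3.7 kcal/mol.

For this class (256 counted steps), the shift has its median at -3.9 kcal/mol; -4.5 kcal/mol to -3.5 kcal/mol holds eight of ten; among those counted, this step lies inside that span.

Given a further step of the class, take 3.9 kcal/mol off its reaction energy at B3LYP-D3(BJ)/def2-SVP to estimate the one at B3LYP-D3(BJ)/def2-TZVP, allowing 0.6 kcal/mol, that span's farthest reach from its median; the margin tells how well the one level can stand in for the other in this class, not how accurate either is.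

For this step the rule yields -42.1 kcal/mol less 3.9 kcal/mol, that is -46.0 kcal/mol, against -45.8 kcal/mol at B3LYP-D3(BJ)/def2-TZVP; the difference, 0.2 kcal/mol, is inside the margin.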